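Start with what the drawing commits to: `CC(=O)[N-:8][N+:3](C)=[CH2:4].C1COC([C:6]#[CH:2])O1>>CC(=O)[N:8]1[N:3](C)[CH2:4][CH:2]=[C:6]1C1OCCO1`. N8 carries an acetyl group and the negative charge. Its neighbour N3 carries a methyl group and the positive charge, and the methylene end C4 is joined to N3 by a double bond. In the alkyne, C2 is the terminal carbon with its hydrogen, and C6 bears a five-membered ring with two oxygen atoms. What has to happen? C4-C2 forms and N8-C6 forms, which closes a five-membered ring of N8, N3, C4, C2 and C6. C4-N3 drops to a single bond, and C2-C6 ends as a double bond. As drawn, from left to right, this step is a 1,3-dipolar cycloaddition of an azomethine imine to an alkyne.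

The drawing gives no height for the saddle point, and a careful reader asks where any height comes from. The saddle point and the minima on both sides were optimised at B3LYP-D3(BJ)/def2-SVP; each other level is a single point on those geometries. How high is the barrier at each level? How far apart do the levels lie? Energies are given in electronic energy at B3LYP-D3(BJ)/def2-SVP in the gas phase and a barrier is counted from the complex of the two partners, unless something else is named.

The level of the optimisation comes first, and the calculation finds a 9.9 kcal/mol barrier at B3LYP-D3(BJ)/def2-SVP in the gas phase, in electronic energy, above the complex of the two partners. What remains once the dispersion term is taken out? Single points on those geometries bring a 12.2 kcal/mol barrier at B3LYP/def2-SVP//B3LYP-D3(BJ)/def2-SVP in the gas phase, in electronic energy, above the complex of the two partners. What does another basis set give? The same geometries carry an 11.7 kcal/mol barrier at B3LYP-D3(BJ)/def2-TZVP//B3LYP-D3(BJ)/def2-SVP in the gas phase, in electronic energy, above the complex of the two partners. And another functional on that basis set? Its single points on the same geometries return a 13.3 kcal/mol barrier at M06-2X/def2-TZVP//B3LYP-D3(BJ)/def2-SVP in the gas phase, in electronic energy, above the complex of the two partners.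

What of the other end of the path? The optimised minima are separated by a -58.3 kcal/mol reaction energy at B3LYP-D3(BJ)/def2-SVP in the gas phase, in electronic energy, between the minima at the two ends of the path. Next comes a -55.8 kcal/mol reaction energy at B3LYP/def2-SVP//B3LYP-D3(BJ)/def2-SVP in the gas phase, in electronic energy, between the minima at the two ends of the path. The third entry is a -51.8 kcal/mol reaction energy at B3LYP-D3(BJ)/def2-TZVP//B3LYP-D3(BJ)/def2-SVP in the gas phase, in electronic energy, between the minima at the two ends of the path. The series closes with a -57.0 kcal/mol reaction energy at M06-2X/def2-TZVP//B3LYP-D3(BJ)/def2-SVP in the gas phase, in electronic energy, between the minima at the two ends of the path.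

How large is each shift in the barrier, in kcal/mol, against the level of the optimisation? Take the dispersion term to begin with: at B3LYP-D3(BJ)/def2-SVP, in electronic energy, the D3(BJ) dispersion term lowers the barrier, counted from the complex of the two partners, by 2.3 kcal/mol. The basis set is the next thing to check: from B3LYP-D3(BJ)/def2-SVP to B3LYP-D3(BJ)/def2-TZVP//B3LYP-D3(BJ)/def2-SVP the barrier, counted from the complex of the two partners, rises by 1.8 kcal/mol; both barriers are in electronic energy in the gas phase. One level remains to be asked about, and from B3LYP-D3(BJ)/def2-SVP to M06-2X/def2-TZVP//B3LYP-D3(BJ)/def2-SVP the barrier, counted from the complex of the two partners, rises by 3.4 kcal/mol; both barriers are in electronic energy in the gas phase.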